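Which bonds have to be made and broken, between which labelled atoms, in the step `C/[N+:9]([CH2-:8])=[CH:2]\[C:4](C)=O.N#CC[CH:6]=[CH2:3]>>C[N:9]1[CH2:8][C@H:6](CC#N)[CH2:3][C@@H:2]1[C:4](C)=O`, and what are the molecules on its two sides?

The step drawn here, read from left to right, is a 1,3-dipolar cycloaddition of an azomethine ylide to an alkene.

The new bonds are C2-C3 and C8-C6. Two bonds form and no bond breaks outright, and no atom leaves either molecule, so the two reactants become one product molecule. C3-C6 drops to a single bond, and the carbon-nitrogen double bond at C2 is a single bond on the product side.

The left side holds two molecules. The ylide `[CH2-:8]/[N+:9](C)=[CH:2]/[C:4](C)=O` carries a positive formal charge on N9 and a negative formal charge on C8, which is a methylene end. The alkene `[CH2:3]=[CH:6]CC#N` has its double bond between C3, a methylene end, and C6. The right side holds one neutral molecule, `C[C:4](=O)[C@H:2]1[CH2:3][C@@H:6](CC#N)[CH2:8][N:9]1C`, with neither of the ylide's formal charges left in it. This product is a pyrrolidine, a five-membered ring that holds N9, C8, C6, C3 and C2.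

Of the four carbon atoms that gain a new bond, two bear a substituent. C2 bears an acetyl group and C6 bears a cyanomethyl group. Both of these atoms are stereocentres in the product as drawn, while C3 and C8 are ring methylene groups there.

A single level serves throughout, B3LYP-D3(BJ)/def2-SVP in the gas phase, for geometries and harmonic frequencies too; throughout this class two molecules become one; a reaction energy here is the product side's energy less the reactant side's, taken between the separate, relaxed molecules of the two sides.

The correction of this step is +4.8 kcal/mol: its reaction energy is -55.0 kcal/mol in electronic energy and -50.2 kcal/mol with zero-point energy.

Every vibration keeps some energy even at absolute zero, its zero-point energy; where two molecules join, part of their translation and rotation turns into new vibrations, which add to the product side's zero-point energy.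

Taking every class together, over 22,029 computed steps in which two molecules become one, none larger than 28 non-hydrogen atoms, +4.5 kcal/mol is the median correction, and from +3.4 kcal/mol to +5.6 kcal/mol lie four in five; for a step whose class is not counted, that gives: electronic reaction energy plus 4.5 kcal/mol, margin 1.1 kcal/mol. That count is mostly of cycloadditions, though, and a whole class of any kind can lie outside its margin.

The 449 steps counted for this class have their median correction at +5.2 kcal/mol, and four in five of the corrections lie between +4.6 kcal/mol and +6.3 kcal/mol; the step told here stands inside that range.

On a further step of the class the estimate of the reaction energy with zero-point energy is its electronic reaction energy plus 5.2 kcal/mol, give or take 1.1 kcal/mol, that range's farthest reach from its median; neither margin says how accurate a reaction energy is at this level: each measures the spread of the correction.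

For this step the count of molecules alone leads to -50.5 kcal/mol, the calculation to -50.2 kcal/mol: a gap of 0.3 kcal/mol, inside the count's margin of 1.1 kcal/mol.

With the class known, -55.0 kcal/mol plus 5.2 kcal/mol comes to -49.8 kcal/mol, which leaves 0.4 kcal/mol to the computed -50.2 kcal/mol, inside the class's margin of 1.1 kcal/mol; on this step the rule by the count of molecules is the closer of the two.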